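Groups first, read off the drawing: `COC(C)(C)[C:9]#[CH:6].C1CO[BH:5]O1>>COC(C)(C)[C:9](=[CH2:6])[B:5]1OCCO1`. C9 carries a carbon that holds two methyl groups and a methoxy group. C6, at the other end of the triple bond, carries one hydrogen of its own and no other group. The boron compound is a five-membered ring of boron, two oxygens and two carbons. B5 is the ring atom between the oxygens, and H5 is bonded to it. Partner A is `[CH:6]#[C:9]C(C)(C)OC`, which bears C6 and C9, and partner B is `[BH:5]1OCCO1`, which bears H5 and B5. The step drawn here, read from left to right, is a hydroboration of an alkyne by a free monomeric borane, boron and hydrogen adding to one side over four centres.

Now the bookkeeping from the two sides of the arrow. Two bonds form, C9-B5 and C6-H5, and one breaks, B5-H5. The C9-C6 triple bond of the left side is a double bond on the right. In the product, boron stands on the carbon that holds the methoxy-bearing group, and C6 is a methylene end with the former H5 as one of its two hydrogens. The ring around B5 keeps its oxygens and carbons untouched.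

Questions to take to the calculation. Do these bonds change in one stage, or is there an intermediate on the way? At the saddle point, how long is each bond and how far has each come? Which partner gives up electrons? How high is the barrier, and where does the step end?

For everything below, the charges are IAO charges and the bond orders are of Wiberg's kind, in the IAO basis, at B3LYP-D3(BJ)/def2-SVP. On the first question, along the path the bonds change in one stage. The optimised transition state has 1.78 Å for C9-B5 and 1.72 Å for C6-H5 and 1.27 Å for B5-H5 at the transition state. For scale, the finished bonds are C9-B5 at 1.56 Å at the product end of the path and C6-H5 at 1.09 Å. The breaking bond compares with B5-H5 at 1.20 Å at the reactant end of the path.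

Which of the two new bonds has come further? At the transition state, C9-B5 is further along than C6-H5, because the bond order of C6-H5 at the transition state, 0.16, is smaller than that of C9-B5, 0.52. Bond by bond, C9-B5 has covered 52% of the way to its product bond order at the transition state, C6-H5 has covered 17% of the way to its product bond order, and B5-H5 has covered 30% of the way to its product bond order. Where does that put the saddle point between the two ends? The three forming and breaking bonds have made 33% of their change in bond order on average, and this is an early transition state. The computed measure of how evenly the bonds move is a synchronicity of 0.71 at the transition state.

Now the electrons. Partner A has given up 0.23 e of charge at the transition state, and partner B has taken up 0.23 e of charge at the transition state. The hydrogen-bearing alkyne carbon C6 shows where part of that goes out from: the calculation has a charge of -0.23 e on C6 at the reactant end of the path, then a charge of -0.07 e on C6 at the transition state.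

That leaves the energies. Unless something else is named, an energy here is an electronic energy at ωB97M-V/def2-TZVP on geometries from B3LYP-D3(BJ)/def2-SVP in the gas phase and a barrier is counted from the separated molecules. The calculation gives a 32.0 kcal/mol barrier at ωB97M-V/def2-TZVP//B3LYP-D3(BJ)/def2-SVP in the gas phase, in electronic energy, above the separated molecules. The computed end point of the step is a -48.9 kcal/mol reaction energy at ωB97M-V/def2-TZVP//B3LYP-D3(BJ)/def2-SVP in the gas phase, in electronic energy, between the separate, relaxed molecules of the two sides.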